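`O/[CH:7]=[CH:5]\O.C=[CH:3][O:1]N`

Start with what the drawing puts on the reacting atoms: a hydroxyl group on C5, another on C7, a methylene end on C3 and an amino group on O1, as you can read from `O/[CH:7]=[CH:5]\O.C=[CH:3][O:1]N>>C=[CH:3][CH:7](O)[CH:5](O)[O:1]N`. A carbon-carbon bond forms, a carbon-oxygen bond forms, a carbon-oxygen bond breaks and a carbon-carbon double bond becomes a single bond: this pattern the step shares with the other members of its class, steps that start from two molecules, all from a public data set, all recomputed alike. In the steps of one class the same bonds change and the same ones share an atom; the members have at most 10 non-hydrogen atoms. What are you looking at on the left? `O/[CH:7]=[CH:5]\O` is an alkene of two carbons, C5 and C7, joined by the double bond, and each of them bears one hydrogen beside its oxygen. `C=[CH:3][O:1]N` is a chain of four heavy atoms: the methylene carbon is double-bonded to C3, C3 is singly bonded to O1, and O1 is singly bonded to the nitrogen. Which bonds must change to reach the right-hand side? C3-O1 breaks. C3-C7 forms, and O1-C5 forms. C5-C7 drops to a single bond. How many atoms make up the ring at the saddle point? Four: C3, O1, C5 and C7. And what is new in the product? C7 now bears the vinyl group made up of C3 and the methylene carbon, and C5 now bears the aminooxy group through O1, each beside its hydroxyl group and one hydrogen. Gas phase, electronic energies, barriers from the separated molecules; the geometries come from B3LYP-D3(BJ)/def2-SVP. This step's barrier reads 47.0 kcal/mol at B3LYP-D3(BJ)/def2-SVP and 53.5 kcal/mol at ωB97M-V/def2-TZVP, a move by +6.5 kcal/mol. Eight of ten of the 179 steps of its class computed alike show a move between +2.7 kcal/mol and +9.2 kcal/mol, with a median of +5.3 kcal/mol: this step lies inside that span. Add the class's median to a barrier at B3LYP-D3(BJ)/def2-SVP: in eight of ten or more of these steps the sum lay within 3.9 kcal/mol of the barrier at ωB97M-V/def2-TZVP; on a next step of the class allow for as much. If nothing is added, this step's barrier at B3LYP-D3(BJ)/def2-SVP is 6.5 kcal/mol off the one at ωB97M-V/def2-TZVP; the sum with the median, 52.3 kcal/mol, is 1.2 kcal/mol off, within the allowance. This step is itself among the 179 steps counted.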